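`COC(=O)[N-:4][N+:9](C)=[CH2:5].CC(C)[C:2]#[CH:8]>>COC(=O)[N:4]1[N:9](C)[CH2:5][C:2](C(C)C)=[CH:8]1`

`COC(=O)[N-:4][N+:9](C)=[CH2:5].c1cncc([C:2]#[CH:8])c1>>COC(=O)[N:4]1[N:9](C)[CH2:5][C:2](c2cccnc2)=[CH:8]1`

The pair shown is made of two reactions of a single class: each time, from left to right as drawn, a 1,3-dipolar cycloaddition of an azomethine imine to an alkyne.

In the isopropyl member and the 3-pyridyl member alike, the left-hand side holds the same azomethine imine, `COC(=O)[N-:4][N+:9](C)=[CH2:5]`. A methoxycarbonyl group stands on N4, which carries the formal negative charge; N9 carries the formal positive charge and a methyl group, and it is double-bonded to the methylene carbon C5. The other molecule on the left-hand side is a terminal alkyne: `CC(C)[C:2]#[CH:8]` in the isopropyl member, `c1cncc([C:2]#[CH:8])c1` in the 3-pyridyl member. Its triple bond C2-C8 has a hydrogen on C8 and the varied group on C2. The right-hand side of each reaction is one neutral molecule with a five-membered ring: `COC(=O)[N:4]1[N:9](C)[CH2:5][C:2](C(C)C)=[CH:8]1` in the isopropyl member, `COC(=O)[N:4]1[N:9](C)[CH2:5][C:2](c2cccnc2)=[CH:8]1` in the 3-pyridyl member. The ring runs N4, N9, C5, C2, C8 and back to N4. Two bonds form: C5-C2 and N4-C8. No link between atoms is gone, yet C5-N9 drops to a single bond, and C2-C8, triple on the left-hand side, is a double bond on the right-hand side. The formal charges on N4 and N9 are gone too. The one group changed is the group on C2: isopropyl in the isopropyl member, joined through its methine carbon, and 3-pyridyl in the 3-pyridyl member, joined through ring position three. On both sides it sits directly on C2, an atom whose bonds change: on the left-hand side an alkyne carbon, on the right-hand side a ring carbon bonded to C5 and C8.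

The structures of reactants and products were optimised once, at B3LYP-D3(BJ)/def2-SVP, and both levels use them; a difference of 1.0 kcal/mol or less is too close to call; above that, the lower reaction energy is the more negative or less positive one; neither the kind of energy nor the medium changes: each number is an electronic reaction energy in the gas phase; a reaction energy is, for both members, the difference between the separate, relaxed molecules of the two sides, left-hand side subtracted from right-hand side.

At B3LYP-D3(BJ)/def2-SVP, -67.9 kcal/mol is computed as the reaction energy of the isopropyl member, -65.8 kcal/mol as that of the 3-pyridyl member; the isopropyl member's reaction energy is the lower of the two, by 2.1 kcal/mol.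

For the reaction energy at ωB97M-V/def2-TZVP the calculation returns -66.3 kcal/mol for the isopropyl member and -63.3 kcal/mol for the 3-pyridyl member; the difference comes to 3.0 kcal/mol, and the lower value belongs to the isopropyl member.

The difference, the 3-pyridyl member's reaction energy less the isopropyl member's, is itself a reaction energy: that of a formal exchange, the 3-pyridyl member's reaction run forwards and the isopropyl member's run backwards.

The step from B3LYP-D3(BJ)/def2-SVP to ωB97M-V/def2-TZVP changes the reaction energy of the isopropyl member by +1.6 kcal/mol and that of the 3-pyridyl member by +2.5 kcal/mol; that takes the difference from +2.1 kcal/mol to +3.0 kcal/mol: a change of 0.9 kcal/mol.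

For this class the count runs over 263 pairs, which draw on 257 reactions: 0.5 kcal/mol is the median size of a difference's change, 1.8 kcal/mol that of a reaction energy's shift; in eight pairs out of ten the change is 0.9 kcal/mol or less; a lower member can be named at B3LYP-D3(BJ)/def2-SVP in 197 pairs: at ωB97M-V/def2-TZVP the same member is lower in 190, the other in none, and the call is too close in 7; the pairs counted for the class include this pair.

In the case of one more pair from this class, the difference at B3LYP-D3(BJ)/def2-SVP is kept as the estimate at ωB97M-V/def2-TZVP, with 0.9 kcal/mol either way covering eight cases out of ten; the lower member stays the lower in 190 of 197 pairs that can be ranked; one reaction energy alone shifts by 1.8 kcal/mol in the median, at least double the 0.5 kcal/mol of a difference; what is measured is the change of level, not the error of either level.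

This pair's own difference changes by 0.9 kcal/mol between the two settings, within the rule's 0.9 kcal/mol; at B3LYP-D3(BJ)/def2-SVP as at ωB97M-V/def2-TZVP, the lower reaction energy belongs to the isopropyl member.

How often such an estimate holds was counted on some computed cases of the class; for further cases it may hold less often.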